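The groups on and next to the reacting atoms can be read off the reaction as drawn: `C/[N:6]=[C:5](\C(F)(F)F)[O:3][c:4]1ccc(-c2ccoc2)cc1>>C[N:6]([C:5](C(F)(F)F)=[O:3])[c:4]1ccc(-c2ccoc2)cc1`. As drawn, from left to right, this step is a Chapman rearrangement.

The molecule on the left is an aryl imidate, in which the oxygen O3 links a benzene ring to C5. A trifluoromethyl group sits on C5, and a methyl group sits on N6. C4 is the ring carbon that carries O3 on the reactant side. The ring position opposite C4 bears a furan ring, attached through one of the furan's carbons. The molecule on the right is an amide and an isomer of the one on the left. C5 is its carbonyl carbon and O3 its carbonyl oxygen, and C5, with the trifluoromethyl group on it, makes up a trifluoroacetyl group on the nitrogen N6.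

The new bond on the product side is C4-N6, which joins the ring carbon to the nitrogen. The bond that is gone is C4-O3, between the same ring carbon and the oxygen. In the same step, O3-C5, drawn single on the reactant side, rises to a double bond. C5-N6, drawn double on the reactant side, drops to a single bond. N6 has two bonded neighbours in the imidate and three in the amide, and O3 has two in the imidate and one in the amide.

A reaction energy here is the product side's energy less the reactant side's, taken between the reactant and the product, each at its lowest located minimum; in this class one molecule becomes another; the geometries, the harmonic frequencies and the energies all come from one level, B3LYP-D3(BJ)/def2-SVP in the gas phase; each species counts as an ideal gas at 1 atm, 298.15 K. In electronic energy the reaction energy is -21.8 kcal/mol, in free energy -20.8 kcal/mol: this step's correction comes to +1.0 kcal/mol. By itself the entropy term is +0.6 kcal/mol: no molecule is gained or lost, so little free motion is traded for vibration or back; the remaining +0.4 kcal/mol of the correction comes from zero-point energy and thermal enthalpy. Whatever the class, over 14,077 computed steps in which one molecule becomes another, the largest with 26 non-hydrogen atoms, the median correction is 0.0 kcal/mol, four in five from -1.7 kcal/mol to +2.8 kcal/mol; for any such step of a class not counted here the electronic reaction energy stands as the estimate; margin 2.8 kcal/mol. Counting this class alone, 151 steps give a median correction of +1.0 kcal/mol, four in five between +0.4 kcal/mol and +1.9 kcal/mol; this step lies inside that range. To estimate the reaction energy in free energy of a further step of this class, add 1.0 kcal/mol to its electronic reaction energy and allow 0.9 kcal/mol (how far that range reaches from its median); neither margin says how accurate a reaction energy is at this level: each measures the spread of the correction. Worked on this step, the rule by the count of molecules keeps -21.8 kcal/mol; computed: -20.8 kcal/mol; 1.0 kcal/mol apart, inside the count's margin of 2.8 kcal/mol. The class's rule on this step: -21.8 kcal/mol plus 1.0 kcal/mol gives -20.8 kcal/mol, which is the computed value to the tenth; here the class's rule comes nearer.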